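Start with what sits around the reacting atoms in `C=[C:9]([NH2:8])[N:5](O)[C:7](C)=O`. C9 is the inner carbon of a terminal alkene, and it carries two nitrogens. One is N8, a free amino group. The other is N5, which bears a hydroxyl group and an acetyl group, with C7 as the carbonyl carbon of that acetyl. The products are the amide `C[C:7](=O)[NH2:8]` and the cumulated fragment `C=[C:9]=[N:5]O`. Reading the two sides against each other, the acetyl group has to move from one nitrogen to the other and then leave with it. C7-N8 forms. N5-C7 breaks. C9-N8 breaks. N5-C9, drawn single in the reactant, rises to a double bond in the product. The four atoms C9, N8, C7 and N5 make up a four-membered ring at the transition state.

What would one expect from these structures alone? The forecaster reasoned that the amino nitrogen would act as the nucleophile and the carbonyl carbon as the electrophile, so that the new bond between them should be built up at the start. It reasoned that the bond from the alkene carbon to the amino nitrogen would be the last to go, because that bond should weaken only once the hydroxylated nitrogen begins to form its second bond to the same carbon. The forecaster pictured an addition stage and then a fragmentation stage over one saddle point, and it expected that saddle point to lie midway in overall progress. The forecaster thought that the small ring and a high-energy cumulated product should make the step costly, and it guessed a barrier on those grounds.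

Two conventions are needed for the walk along the path. For the energies, the level is B3LYP-D3(BJ)/def2-SVP in the gas phase and the energies are given in electronic energy, unless something else is named; a barrier is counted from the minimum at the reactant end of the path. For the bonds, by bond order is meant the Wiberg bond order in the IAO basis, by charge the IAO charge.

The place to look on the way up is the acetyl carbon between its two nitrogens: at 26% of the stretch of the path in which the bonds change the electronic energy at B3LYP-D3(BJ)/def2-SVP in the gas phase is 48.2 kcal/mol above the minimum at the reactant end of the path, with C7-N8 at 1.96 Å (bond order 0.30), N5-C7 at 1.81 Å (0.67), C9-N8 at 1.42 Å (1.02).

How high does the climb go from the reactant? At the top the calculation gives a barrier of 62.2 kcal/mol in electronic energy above the minimum at the reactant end of the path at B3LYP-D3(BJ)/def2-SVP in the gas phase. A single-point check on the same geometries gives a barrier of 61.7 kcal/mol in electronic energy above the minimum at the reactant end of the path at ωB97M-V/def2-TZVP//B3LYP-D3(BJ)/def2-SVP in the gas phase. On the height, the blind forecast of 38.0 kcal/mol for the barrier in electronic energy above the minimum at the reactant end of the path at B3LYP-D3(BJ)/def2-SVP in the gas phase came out 24.2 kcal/mol too low.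

Where on the path does that top lie? According to the calculation, the transition state comes at 44% of the stretch of the path in which the bonds change. On its position, the blind forecast that the transition state would be central holds: judged by how far the bond changes have come, the transition state is central.

Next, look at the link between the amino nitrogen and the alkene carbon, which still has to be cut if two separate molecules are to come out. Near the product end of the stretch the calculation puts the atoms like this: at 99% of the stretch of the path in which the bonds change the electronic energy at B3LYP-D3(BJ)/def2-SVP in the gas phase is 36.3 kcal/mol above the minimum at the reactant end of the path, with C7-N8 at 1.38 Å (bond order 1.16), N5-C7 at 3.06 Å (0.00), C9-N8 at 2.32 Å (0.07).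

Do the bonds change all at once or in turn? For the old acyl link and the bond to the alkene carbon, along the path C9-N8 lags behind N5-C7. On the sequence of the new amide bond and that same cleavage, the blind forecast that C7-N8 would change before C9-N8 along the path holds: along the path C9-N8 lags behind C7-N8. On the overall shape of the path, the forecast that the path would run in two stages holds: the path runs in two stages through a single transition state, with no minimum between them.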